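In the step drawn as `Clc1cccc([N:3]=[N+:9]=[N-:5])c1.C[C:6](C)=[CH:2]CC#N>>C[C:6]1(C)[N:3](c2cccc(Cl)c2)[N:9]=[N:5][C@@H:2]1CC#N`, N3 is the azide nitrogen that carries the aromatic ring, a phenyl ring with chlorine at the meta position. N9 is the middle nitrogen, with the formal positive charge, and N5 is the terminal nitrogen, with the formal negative charge. In the alkene, C6 carries two methyl groups, while C2 carries one hydrogen and a methylene group that ends in a cyano group.

Two bonds form, N3-C6 and N5-C2. The product as drawn contains a five-membered ring of C6, N3, N9, N5 and C2. In that ring, N3-N9 drops to a single bond and C6-C2 drops to a single bond. The chlorinated aromatic ring, both methyl groups and the chain with the cyano group stay in place as substituents.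

As drawn, from left to right, this step is a 1,3-dipolar cycloaddition of an azide to an alkene.

The saddle point of this step and the minima on both sides were optimised at B3LYP-D3(BJ)/def2-SVP in gas phase, and at the saddle point the reacting atoms form a ring of five atoms. Every other level named here is a single point on those structures. How far does the barrier differ from one of these levels to the next? And how high does each level place this saddle point?

Throughout, energies are given in electronic energy at B3LYP-D3(BJ)/def2-SVP in the gas phase and a barrier is counted from the separated molecules, unless something else is named.

One single-point level keeps the functional of the optimisation and takes another basis set. Going from B3LYP-D3(BJ)/def2-SVP to B3LYP-D3(BJ)/6-31G(d)//B3LYP-D3(BJ)/def2-SVP, in electronic energy in the gas phase, lowers the barrier, counted from the separated molecules, by 1.6 kcal/mol. The other single-point level differs in both functional and basis set. Going from B3LYP-D3(BJ)/def2-SVP to ωB97X-D/6-311+G(d,p)//B3LYP-D3(BJ)/def2-SVP, in electronic energy in the gas phase, raises the barrier, counted from the separated molecules, by 5.1 kcal/mol.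

As for the height of the saddle point itself, one set of structures, the saddle point and the minima on both sides as optimised at B3LYP-D3(BJ)/def2-SVP, gives a barrier in electronic energy above the separated molecules in the gas phase of 11.9 kcal/mol at B3LYP-D3(BJ)/def2-SVP, 10.3 kcal/mol at B3LYP-D3(BJ)/6-31G(d) and 17.0 kcal/mol at ωB97X-D/6-311+G(d,p).

What separates the two ends of the step, the azide and the alkene on one side and the ring product on the other? The optimised minima yield a reaction energy that comes to -27.6 kcal/mol between the separate, relaxed molecules of the two sides, in electronic energy at B3LYP-D3(BJ)/def2-SVP in the gas phase. The single point that shares the functional of the optimisation gives a reaction energy that comes to -28.8 kcal/mol between the separate, relaxed molecules of the two sides, in electronic energy at B3LYP-D3(BJ)/6-31G(d)//B3LYP-D3(BJ)/def2-SVP in the gas phase. The remaining single point gives a reaction energy that comes to -31.6 kcal/mol between the separate, relaxed molecules of the two sides, in electronic energy at ωB97X-D/6-311+G(d,p)//B3LYP-D3(BJ)/def2-SVP in the gas phase.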